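Two bonds have to be made in `C[Si](C)(C)[CH:5]=[N+:4]=[N-:2].C[C:6]#[C:3]c1ncco1>>C[Si](C)(C)[C@@H:5]1[N:4]=[N:2][C:3](c2ncco2)=[C:6]1C`: C5-C6 and N2-C3. C5-N4 drops to a single bond. C6-C3 is drawn triple on the left of the arrow and double on the right. As drawn, from left to right, this step is a 1,3-dipolar cycloaddition of a diazo compound to an alkyne. A name proves nothing about this particular pair, so go to the atoms.

Nothing leaves: every atom on the left of the arrow stands on the right. C6 and C3 are the two alkyne carbons, and C5 is the diazo carbon, at the head of the chain C5, N4, N2. C5 carries the trimethylsilyl group and one hydrogen. N2 is the end nitrogen, bonded only to N4. C6 carries a methyl group. C3 carries a five-membered ring of three carbons, one nitrogen and one oxygen. The drawn product joins C5 to the methyl-bearing carbon C6 and N2 to the ring-bearing carbon C3, and the new ring runs C5, N4, N2, C3, C6.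

That much the drawing gives; it is silent on the path between its two sides. A sceptic wants the terms stated before any height is believed. The setting, unless another is named: electronic energy, B3LYP-D3(BJ)/def2-SVP, the gas phase, with a barrier measured from the complex of the two partners. Charges are IAO charges and bond orders are Wiberg bond orders in the IAO basis.

Where does the transition state lie? 31% of the stretch of the path in which the bonds change lies before the transition state. How high does it stand? The computed climb comes out as a barrier of 23.0 kcal/mol at B3LYP-D3(BJ)/def2-SVP in the gas phase, in electronic energy, above the complex of the two partners. Beside it, a second calculation gives a barrier of 24.3 kcal/mol at ωB97M-V/def2-TZVP//B3LYP-D3(BJ)/def2-SVP in the gas phase, in electronic energy, above the complex of the two partners. How far have C5-C6 and N2-C3 come at that point, counted as a pair? The two forming bonds have made 26% of their change in bond order at the transition state, on average: by that measure (under 40% early, over 60% late) it is early; where it lies on the way, in per cent of the stretch, is another measure.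

What do C5-C6 and N2-C3 look like further along? The point at 51% of the stretch of the path in which the bonds change has an electronic energy at B3LYP-D3(BJ)/def2-SVP in the gas phase of 14.4 kcal/mol above the complex of the two partners, with 1.89 Å for C5-C6 (bond order 0.71), 2.15 Å for N2-C3 (0.49). Do these two bonds change together, or one after the other? Along the path C5-C6 changes before N2-C3. By what margin on the stretch? C5-C6 is half changed at 42% of the stretch of the path in which the bonds change, and N2-C3 is half changed at 59% of that stretch.

What do C5-C6 and N2-C3 show towards the close of that stretch? The point at 98% of the stretch of the path in which the bonds change has an electronic energy at B3LYP-D3(BJ)/def2-SVP in the gas phase of 31.5 kcal/mol below the complex of the two partners, with 1.50 Å for C5-C6 (bond order 1.05), 1.49 Å for N2-C3 (1.07). The path goes on beyond the point at 98% of that stretch: the energy there is still 17.2 kcal/mol above the minimum at the product end of the path. The calculation gives a reaction energy of -48.7 kcal/mol at B3LYP-D3(BJ)/def2-SVP in the gas phase, in electronic energy, between the minima at the two ends of the path.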